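Look with me at this step: `Cc1ccc2[nH]cc(SC3[CH2:8]CN(CC3)C)c2c1.c1cc2c(C(=O)[N:2](C2=O)[O:9])cc1>>N1(CC[C@@H]([CH:8]C1)Sc1c2cc(ccc2[nH]c1)C)C.C1(c2c(C(=O)[N:2]1[OH:9])cccc2)=O`. The forecaster reasoned that the radical oxygen O9 would pull H8 off the ring carbon C8. The drawing shows a hydrogen atom transfer to the phthalimide N-oxyl radical.

What kind of carbon is C8? The forecaster judged it an ordinary methylene carbon. It reasoned that neither the sulfur nor the ring nitrogen sat directly on C8. It thought both lay one carbon removed, and it expected their effects to nearly cancel. It expected a slight withdrawal by both atoms to be offset by a small stabilisation from the sulfur. What does that make H8? The forecaster concluded that H8 would behave much like a hydrogen of cyclohexane.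

Now weigh the two bonds at H8. The forecaster judged the C8-H8 bond stronger than the H8-O9 bond, and it concluded that the step would be endothermic. What should that do to the transition state? The forecaster inferred a somewhat late transition state with H8 nearer O9 than C8.

And the barrier? The forecaster reasoned that it would be made up of the intrinsic cost of such a transfer plus part of the endothermicity. The forecaster argued that the two partners would lose some of their mutual attraction when the oxyl moved to reach C8. That loss should raise the barrier somewhat.

The forecaster was given the drawings, the changing bonds, the method and what was asked, but no number. Now you can turn to the calculation. Energies and geometries were computed with the neural network potential OrbMol v2. The potential approximates ωB97M-V/def2-TZVPD. The electronic energies were corrected by a small network trained on related steps at the potential's target DFT level. Keep in mind that gas-phase electronic energy is meant, measured from the complex of both partners.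

Take the bond that breaks. The reactant has C8-H8 at 1.09 Å at the path's reactant end, and the transition state shows a C8-H8 distance of 1.30 Å at the saddle. The guess of 1.33 Å for C8-H8 proved 0.03 Å too long.

What about the bond that forms? The transition state has H8-O9 of length 1.22 Å. The guess of 1.21 Å for H8-O9 was 0.01 Å too short. On the product side you find H8-O9 of length 0.98 Å at the path's end.

What of the bond from O9 to N2? Here you read N2-O9 at 1.25 Å at the start of the path, then N2-O9 at 1.33 Å at the saddle point and N2-O9 at 1.36 Å at the path's end.

How do reactants and products compare in energy? The calculation returns an energy change of 15.6 kcal/mol between the path's two minima, where the products stay together as one complex. And how high is the step itself? It has a barrier that comes to 24.3 kcal/mol, and the blind guess of 19.0 kcal/mol for the barrier turned out 5.3 kcal/mol too low. The start is one located arrangement of the partners, in one conformer, which need not be the lowest. The electronic energies contain no zero-point energy, while a hydrogen moves in this step.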